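The frontier orbitals of the two molecules in `CC(=O)[C:1](C)=[N+:7]=[N-:2].CC[CH:4]=[S:3]>>CC[C@H:4]1[N:2]=[N:7][C@@:1](C)(C(C)=O)[S:3]1` open the analysis. Partner A is `CC(=O)[C:1](C)=[N+:7]=[N-:2]`, which bears C1, N2 and N7, and partner B is `CC[CH:4]=[S:3]`, which bears S3 and C4. Partner A has the HOMO of partner A at -6.4 eV at B3LYP-D3(BJ)/def2-SVP and the LUMO of partner A at -1.7 eV at B3LYP-D3(BJ)/def2-SVP. Partner B has the HOMO of partner B at -6.0 eV at B3LYP-D3(BJ)/def2-SVP and the LUMO of partner B at -2.0 eV at B3LYP-D3(BJ)/def2-SVP. How close do the filled orbital of each partner and the empty orbital of the other lie? Across the pair, the gap from the HOMO of partner A to the LUMO of partner B at B3LYP-D3(BJ)/def2-SVP, 4.3 eV, and the gap from the HOMO of partner B to the LUMO of partner A at B3LYP-D3(BJ)/def2-SVP, 4.2 eV, are about the same.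

The step drawn here, read from left to right, is a 1,3-dipolar cycloaddition of a diazo compound to a thiocarbonyl group. The drawing shows two bonds that form, C1-S3 and N2-C4, so a five-membered ring closes through C1, N7, N2, C4 and S3. N7 stands between C1 and N2 and gains no new partner. C1-N7 and S3-C4 each drop to a single bond. C1 carries a methyl group and an acetyl group, while C4 carries an ethyl group and a hydrogen. How long are the new bonds at the saddle point, how far has each come, and where does that point lie between the two ends of the path?

The optimised saddle point has C1-S3 at 2.47 Å and N2-C4 at 2.11 Å at the transition state, and the product end has C1-S3 measuring 1.86 Å at the product end of the path and N2-C4 measuring 1.47 Å. By bond order is meant the Wiberg bond order in the IAO basis, by charge the IAO charge, at B3LYP-D3(BJ)/def2-SVP. In these terms, the bond order of C1-S3 at the transition state, 0.32, is smaller than that of N2-C4, 0.38. The bonds already present in the partners stand at a bond order of 1.27 for C1-N7 at the transition state, a bond order of 1.50 for S3-C4 and a bond order of 2.26 for N7-N2. As for progress, C1-S3 stands at 34% of its change in bond order, and N2-C4 stands at 38% of its change in bond order. N2-C4 and C1-S3 are about equally far along at the transition state. The two forming bonds have made 36% of their change in bond order on average at the transition state, and the transition state is early. The path runs in one stage.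

Which partner gives electrons? At the saddle point, partner A has given up 0.14 e of charge at the transition state, and partner B has taken up 0.14 e of charge at the transition state.

The energies come next. The level is ωB97M-V/def2-TZVP//B3LYP-D3(BJ)/def2-SVP in the gas phase, the energies are given in electronic energy and a barrier is counted from the complex of the two partners, unless something else is named. What does it cost to bend each partner into shape? Here, the electronic distortion energy of partner B at B3LYP-D3(BJ)/def2-SVP in the gas phase, 6.0 kcal/mol, is smaller than that of partner A, 19.7 kcal/mol. Set against this cost is an electronic interaction energy of -23.8 kcal/mol between the two distorted partners at the transition state at B3LYP-D3(BJ)/def2-SVP in the gas phase. How high is the step? The calculation finds a barrier that comes to 11.5 kcal/mol above the complex of the two partners, in electronic energy at ωB97M-V/def2-TZVP//B3LYP-D3(BJ)/def2-SVP in the gas phase. Where does the step end? The path closes with a reaction energy that comes to -23.4 kcal/mol between the minima at the two ends of the path, in electronic energy at ωB97M-V/def2-TZVP//B3LYP-D3(BJ)/def2-SVP in the gas phase.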